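`CO[C@H]1[C@H](C#N)[C@H:2]2[CH:9]=[N:5][C@@H:8]1[N:1]=[N:4]2`

Start with the neighbours of the reacting atoms. C2 and C8 are the bridgehead carbons, and each carries one hydrogen. The saturated bridge between them has two carbons: the one bonded to C2 bears the cyano group, and the one bonded to C8 bears the methoxy group. So both substituents stand one bond away from the bridgeheads, and neither stands on a reacting atom itself. C9 carries one hydrogen and is doubly bonded to N5, which carries none. N1 and N4 are doubly bonded to each other, with N1 on C8 and N4 on C2. Three bridges of two atoms each join C2 and C8: the saturated carbon pair, C9 with N5, and N4 with N1.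

The reaction as drawn is `CO[C@H]1[C@H](C#N)[C@H:2]2[CH:9]=[N:5][C@@H:8]1[N:1]=[N:4]2>>CO[C@H]1[C@H](C#N)[CH:2]=[CH:9][N:5]=[CH:8]1.[N:4]#[N:1]`.

Reading across the arrow, the bridge of two nitrogens leaves as `[N:4]#[N:1]`. What remains is `CO[C@@H]1[CH:8]=[N:5][CH:9]=[CH:2][C@H]1C#N`, a six-membered ring holding one nitrogen. C2-N4 breaks and N1-C8 breaks. C2 keeps C9 and C8 keeps N5 as neighbours, and both of those links end up double: C2-C9 rises to a double bond, and C8-N5 rises to a double bond. N5-C9 drops to a single bond. N4-N1 goes from the double bond as drawn to the triple bond of the departing molecule. Nothing new is joined here: every pair of atoms bonded in the products is already bonded in the reactant. The methoxy carbon and the cyano carbon keep every bond they have as drawn.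

Each number in a solvent rests on single points at the gas-phase geometries, in electronic energy at B3LYP-D3(BJ)/def2-SVP, and is set against the gas phase; the barrier is counted from the minimum at the reactant end of the path; up to 0.5 kcal/mol counts as about the same. The calculation finds a barrier of 7.3 kcal/mol in the gas phase for this loss of the nitrogen molecule. With the conductor-like model, acetonitrile raises the barrier by 2.0 kcal/mol; toluene raises it by 1.1 kcal/mol. With SMD, acetonitrile raises the barrier by 2.7 kcal/mol; toluene raises it by 1.4 kcal/mol. The two continuum models part most for acetonitrile: SMD gives a barrier 0.7 kcal/mol higher than the conductor-like model. Charges are IAO charges. The labelled atoms are the bridgehead carbons C2 and C8, N1 and N4 of the nitrogen bridge, and C9 and N5 of the carbon-nitrogen bridge; at them C2-N4 and N1-C8 break, C2-C9 and C8-N5 rise to double bonds, N4-N1 rises to a triple bond, and N5-C9 drops to a single bond. The labelled atoms bear about as much charge, whatever its sign, at the transition state as at the reactant end of the path. Take 100 steps computed alike whose labelled atoms bear about as much charge, signs aside, at the transition state: acetonitrile in the conductor-like model lowers the barrier in 51 of them, leaves it about the same in 33 and raises it in 16; this step is among the 16 with the higher barrier; in SMD acetonitrile raises this step's barrier.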